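Take the bonds that have to be made and broken in `C[C:1]#[N+:6][CH-:9]/[C:3](C)=[N:8]/C>>C[c:1]1[n:6][cH:9][c:3](C)[n:8]1C`: C1-N8 is the one new bond, C9-C3 rises to a double bond, C3-N8 drops to a single bond, and C1-N6 drops from a triple to a double bond. Nothing comes off, and no bond is lost outright. Read the starting material as a chain of five atoms, C1, N6, C9, C3 and N8. C1 carries a methyl group and is triple-bonded to N6, which bears the formal plus charge. N6 is joined to C9, which bears the formal minus charge and one hydrogen. C9 is joined to C3, which also carries a methyl group and is double-bonded to N8, and N8 carries a methyl group of its own. So the two ends of the chain, C1 and N8, are the atoms that have to meet. Joining them closes a five-membered ring of C1, N6, C9, C3 and N8, with the three methyl groups where they started and the hydrogen still on C9. No hydrogen shifts and no methyl group shifts. Write the product with alternating bonds, and C1-N6 and C9-C3 are the double bonds of the ring, while C3-N8 and C1-N8 are single. The starting material carries a plus and a minus on neighbouring atoms, and the product as drawn carries neither. What a working chemist wants from the calculation now is a height. How high is the barrier to that ring closure?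

No structure was relaxed in a solvent: each number there rests on single points at the gas-phase geometries and is set against the gas phase; energies are electronic, at B3LYP-D3(BJ)/def2-SVP, the barrier counted from the minimum at the reactant end of the path; 0.5 kcal/mol or less counts as about the same. In the calculation the ring closure has a barrier of 1.3 kcal/mol in the gas phase. With the conductor-like model, acetonitrile raises the barrier by 1.2 kcal/mol; toluene raises it by 0.7 kcal/mol. With SMD, acetonitrile raises the barrier by 1.2 kcal/mol; toluene raises it by 0.6 kcal/mol. Which of the two continuum models is used, the conductor-like one or SMD, moves the barrier by no more than 0.5 kcal/mol for either solvent. In the ring, N6 is the nitrogen with no methyl group and N8 is the nitrogen with one. The charges are IAO charges. The labelled atoms are the five atoms of the chain as drawn, the methyl-bearing carbons C1 and C3, the hydrogen-bearing carbon C9, and the nitrogens N6 and N8; at them C1-N8 forms, C9-C3 rises to a double bond, C3-N8 drops to a single bond and C1-N6 drops to a double bond. At the transition state the labelled atoms bear about as much charge, signs aside, as at the reactant end of the path. In every 100 steps computed alike whose labelled atoms bear about as much charge, signs aside, at the transition state, acetonitrile in the conductor-like model lowers the barrier in 46, raises it in 18 and leaves it about the same in 36: this step belongs to the 18 with the higher barrier; in SMD acetonitrile raises this step's barrier.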